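A: In `C(C1CCNCC1)CC1CCN(CC1)c1c(=O)c(=O)[c:5]1[O-:7].[CH3:9][Br:3]>>C(CC1CCNCC1)C1CCN(c2[c:5]([O:7][CH3:9])c(c2=O)=O)CC1.[Br-:3]`, O7-C9 forms and C9-Br3 breaks. In kind, the step is an SN2 attack on an alkyl halide by an aryloxide.

B: What do the two partners bring to those bonds?

A: The substrate is built on a four-membered ring, and two of its ring carbons each bear a doubly bonded oxygen. The formal negative charge is drawn on O7, which is attached to C5. The neighbouring ring carbon carries the nitrogen of a piperidine ring. The bromomethane supplies C9, bonded to Br3.

B: How high is the saddle point for this step? What does the kind of energy do to that height? And from where is it counted?

A: For the numbers, the zero is the isolated molecules, with gas-phase electronic energy, where nothing else is named. Both geometries and energies were produced by OrbMol v2 (a neural network potential). The calculation gives the step a barrier of 9.5 kcal/mol in electronic energy above the isolated molecules. A single starting conformer lies behind the barrier.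

B: That is the bare electronic energy. What happens on going over to free energy?

A: On the scale of free energy (298 K and 1 atm, Grimme's treatment of low modes), the barrier counted from the separate molecules stands 11.9 kcal/mol higher than in electronic energy. The step then carries a barrier of 21.4 kcal/mol in free energy above the separate molecules.

B: What does the treatment of low modes after Grimme actually do?

A: Each vibration's entropy is taken between that of an oscillator and that of a free rotor, and the softer the vibration, the closer it lies to the rotor.

B: Now the zero. The two partners can be counted as separated molecules, or from the minimum that they form with each other. How far apart do those two zeros lie?

A: From the two partners' complex the electronic barrier is 9.5 kcal/mol higher than from the isolated molecules. Quoted that way, the saddle point carries a barrier of 19.0 kcal/mol in electronic energy above the complex of both partners.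

B: And with that same zero in free energy?

A: There this step has a barrier of 20.3 kcal/mol in free energy above the partners' complex. The potential imitates ωB97M-V/def2-TZVPD.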